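One bond to make and one to break stand in `C[N+:3](C)([O-:5])[CH2:6][C:7]#[C:1]C1OCCO1>>C[N:3](C)[O:5][C:1](C1OCCO1)=[C:7]=[CH2:6]`: C1-O5 is the new bond, and C6-N3 is lost. The step drawn here, read from left to right, is a [2,3] shift of propargylamine N-oxides to O-allenyl hydroxylamines. The reactant is an amine oxide with a pair of formal charges: N3 is positive, and O5, bonded to N3 alone, is negative. Besides O5, N3 carries two methyl groups and the methylene carbon C6. C6 is bonded to C7, and C7 is joined to C1 by a triple bond. The other substituent on C1 is a dioxolane ring, attached through its acetal carbon. This ring is five-membered, with three carbons and two oxygens, and the two oxygens flank the carbon of attachment. The product is a neutral hydroxylamine with no formal charges, in which O5 bridges N3 and C1. C1 is an allene terminus, bearing O5 and the dioxolane ring. C1-C7, drawn triple in the reactant, is drawn double in the product. C7-C6 rises to a double bond. C7 is the central allene carbon, and C6 is a terminal methylene group. The energies are electronic, in the gas phase; the geometries come from B3LYP-D3(BJ)/def2-SVP and stay the same at both levels; a reaction energy is the difference between the reactant and the product, each at its lowest located minimum. From B3LYP/def2-SVP to B3LYP-D3(BJ)/def2-SVP this step's reaction energy goes from -24.6 kcal/mol to -22.1 kcal/mol: the reaction energy shifts by +2.5 kcal/mol. In this class, with 36 steps counted, the shift has its median at +2.6 kcal/mol; +0.5 kcal/mol to +3.1 kcal/mol holds eight of ten; among those counted, this step lies inside that span. Given a further step of the class, its reaction energy at B3LYP/def2-SVP plus 2.6 kcal/mol stands for the one at B3LYP-D3(BJ)/def2-SVP, give or take 2.1 kcal/mol (how far that span reaches from its median); the margin tells how well the one level can stand in for the other in this class, not how accurate either is; 2.1 kcal/mol of margin on a median of 2.6 kcal/mol is more than half: what carries to a further step is the direction of the shift more than its size. Worked on this step, -24.6 kcal/mol plus 2.6 kcal/mol makes -22.0 kcal/mol, where B3LYP-D3(BJ)/def2-SVP gives -22.1 kcal/mol, a gap of 0.1 kcal/mol, inside the margin; if the 2.6 kcal/mol is left out, the gap comes to 2.5 kcal/mol. This step's reaction energy is better taken from ωB97M-V/def2-TZVP, which on the same geometries gives -16.6 kcal/mol.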